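In `CO[C:1](=[O:9])[CH-:8][N+:5]#[C:2]c1ccc(Cl)cc1>>CO[c:1]1[o:9][c:2](-c2ccc(Cl)cc2)[n:5][cH:8]1`, the methoxy group and the carbonyl oxygen O9 sit on C1. C1 is joined to C8, which carries one hydrogen and the formal negative charge. C8 is bound to N5, which carries the formal positive charge, and N5 is joined by a triple bond to C2. C2 bears a phenyl ring with a chlorine atom para to the point of attachment. O9 and C2 are the two ends of the chain O9, C1, C8, N5, C2.

The step drawn here, read from left to right, is a ring closure of a C-acyl nitrile ylide to an oxazole.

The product has a five-membered ring with one oxygen and one nitrogen in it. The oxygen is O9 and the nitrogen is N5, and C2 sits between them. C1 and C8 make up the other side of the ring, C1 next to O9 and C8 next to N5. The methoxy group stays on C1, the phenyl ring stays on C2, and C8 keeps its hydrogen. C2-O9 forms and closes the ring; it is the one new bond as drawn. C1-O9 drops to a single bond and C8-C1 rises to a double bond. C2-N5, triple on the left, is drawn double on the right.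

Now the path, with its energies and bond orders. What follows is electronic energy at B3LYP-D3(BJ)/def2-SVP in the gas phase, with each barrier counted from the minimum at the reactant end of the path, wherever nothing else is named. The bond orders are of Wiberg's kind, in the IAO basis. The bond to follow is C2-O9.

How far apart are C2 and O9, and what is the energy, at a point on the climb? The point at 25% of the stretch of the path in which the bonds change has an electronic energy at B3LYP-D3(BJ)/def2-SVP in the gas phase of 5.5 kcal/mol above the minimum at the reactant end of the path, with 2.38 Å for C2-O9 (bond order 0.16).

Where does the transition state lie? The transition state lies at 37% of the stretch of the path in which the bonds change.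

How high is the transition state? The calculation gives a barrier of 5.8 kcal/mol at B3LYP-D3(BJ)/def2-SVP in the gas phase, in electronic energy, above the minimum at the reactant end of the path. Beside it stands a barrier of 5.0 kcal/mol at ωB97M-V/def2-TZVP//B3LYP-D3(BJ)/def2-SVP in the gas phase, in electronic energy, above the minimum at the reactant end of the path.

Is the transition state early or late for the forming C2-O9 bond? Early or late is judged here by the bond order: the forming bond has come 19% of its way at the transition state (early under 40%, late over 60%), which makes it early; the place on the way, in per cent of the stretch, is a second measure. Along the path the bonds change in one stage.

At what place on the path does C2-O9 come to the middle of its change? C2-O9 reaches half of its change at 65% of the stretch of the path in which the bonds change.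

What distance separates C2 and O9 toward the close of the stretch in which the bonds change? The point at 96% of the stretch of the path in which the bonds change has an electronic energy at B3LYP-D3(BJ)/def2-SVP in the gas phase of 15.2 kcal/mol below the minimum at the reactant end of the path, with 1.48 Å for C2-O9 (bond order 0.94). The point at 96% of that stretch is not the path's end: its energy stands 8.8 kcal/mol above the minimum at the product end of the path. The step as drawn carries a -24.0 kcal/mol reaction energy at B3LYP-D3(BJ)/def2-SVP in the gas phase, in electronic energy, between the minima at the two ends of the path. B3LYP-D3(BJ)/def2-SVP puts this step's reaction energy too high: on the same geometries ωB97M-V/def2-TZVP gives -31.1 kcal/mol.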